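In `Brc1ccc([N+:1](=[CH2:6])[CH-:3]/[CH:5]=[CH:7]\[CH3:10])cc1>>Brc1ccc([N:1]([CH3:6])/[CH:3]=[CH:5]\[CH:7]=[CH2:10])cc1`, the nitrogen N1 bears a para-bromophenyl group, and its two other neighbours are the methylene carbon C6 and the chain carbon C3.

As drawn, from left to right, this step is a [1,6] shift of hydrogen from a methyl group, cis to the dipole on the far carbon of the vinyl group, to the methylene end of a vinyl azomethine ylide, giving an N-methyl-1-aminodiene.

The reactant carries two formal charges: positive on N1, which is double-bonded to C6, and negative on C3, which is bonded to N1 and to C5. C3, C5 and C7 each hold one hydrogen. C5 and C7 share a double bond, and C7 is bonded to the methyl carbon C10, whose three hydrogens include H10. C6 holds two hydrogens. The product carries no formal charge. Its nitrogen N1 has three single bonds, to the para-bromophenyl group, to the methyl carbon C6 and to C3, and its chain of four carbons ends in a methylene group at C10. H10-C6 is the new bond on the product side, and H10-C10 is gone: H10 passes from C10 to C6. C6 now holds three hydrogens and C10 two. N1-C6 drops to a single bond. C5-C3 rises to a double bond. C7-C5 drops to a single bond. C10-C7 rises to a double bond.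

The energies are electronic, in the gas phase; each reaction energy is taken between the reactant and the product, each at its lowest located minimum; one set of geometries, optimised at B3LYP-D3(BJ)/def2-SVP, serves both levels. The reaction energy of this step is -25.7 kcal/mol at B3LYP-D3(BJ)/def2-SVP, -29.9 kcal/mol at ωB97M-V/def2-TZVP: the reaction energy shifts by -4.2 kcal/mol. In this class, with 127 steps counted, the shift has a median of -4.5 kcal/mol, eight of ten from -5.7 kcal/mol to -3.3 kcal/mol; among those counted, this step lies inside that span. For a further step in this class, take 4.5 kcal/mol off the value at B3LYP-D3(BJ)/def2-SVP, and the result estimates that step's reaction energy at ωB97M-V/def2-TZVP, allowing 1.2 kcal/mol, that span's farthest reach from its median; that margin is on the change of level alone. On this step: -25.7 kcal/mol less 4.5 kcal/mol gives -30.2 kcal/mol, against -29.9 kcal/mol at ωB97M-V/def2-TZVP; the two values lie 0.3 kcal/mol apart, inside the margin; the rule aside, 4.2 kcal/mol separates the value at B3LYP-D3(BJ)/def2-SVP from the value at ωB97M-V/def2-TZVP.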